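Let us begin with what the forecaster could see and what was hidden. It had the two drawn structures, the list of bonds that change, the method and the medium. It had no energy, no distance, no bond order. You are in the same position for a moment, so look at the reactant `CC(N)[c:2]1o[n:7][c:9](O)[cH:8]1` and the product `CC(N)[C:2]12O[N:7]1[C:9](O)=[CH:8]2`.

What can you read off the drawing? The reactant is a five-membered ring that holds an oxygen and the nitrogen N7 side by side. C2 carries the side chain with the amino group, and C9 carries the hydroxyl group. In the product C2-N7 forms as a new bond across that ring. No bond breaks as drawn. The five-membered ring is thereby divided into a three-membered ring and a four-membered ring that share the new bond.

How did the forecast run from there? The forecaster reasoned that the stabilisation of the delocalised ring would be given up when C2 turns into a saturated bridgehead. It thought that two small rings fused on one bond would cost a good deal of energy on top of that. The forecaster concluded that the product should lie well above the reactant, and that the transition state should therefore look like the product. It expected the new bond to be largely made at that point. For the distance, the forecaster pictured the gap across the ring closing toward a normal single bond, and it guessed a value near the product end of that range. The forecaster judged that the two substituents would change the outcome only marginally. From lost stabilisation and a product-like saddle point it guessed its barrier.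

Now to the computed path. You can start with the geometry, and the bond to ask about is C2-N7. The optimised saddle point has a C2-N7 distance of 1.88 Å at the transition state, and the path finishes with a C2-N7 distance of 1.45 Å at the product end of the path. On that separation, the blind forecast of 1.80 Å for C2-N7 at the transition state was 0.08 Å too short, which counts as a hit.

How far has the bonding itself come? A word on definitions is due here: bond orders are Wiberg bond orders in the IAO basis and charges are IAO charges, at B3LYP-D3(BJ)/def2-SVP. The saddle point shows C2-N7 with a bond order of 0.39 at the transition state, and C2-N7 has covered 33% of the way to its product bond order. Around the ring you find C2-C8 with a bond order of 1.04, C9-C8 with a bond order of 1.50 and C9-N7 with a bond order of 1.12. As for the course of these changes, along the path the bonds change in one stage. The vibrational analysis at this point yields a single imaginary frequency of 762i cm-1. The charges are worth a look as well. C2 starts with a charge of 0.19 e on C2 at the reactant end of the path and reaches a charge of 0.43 e on C2 at the transition state. N7 starts with a charge of -0.22 e on N7 at the reactant end of the path and reaches a charge of -0.35 e on N7 at the transition state. Where does that place the saddle point along the path? The blind forecast that the transition state would be late does not hold: the transition state is early.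

What remains is the energy, and a convention has to be fixed for it: unless something else is named, an energy here is an electronic energy at ωB97M-V/def2-TZVP on geometries from B3LYP-D3(BJ)/def2-SVP in the gas phase, and a barrier is counted from the minimum at the reactant end of the path. Between the ends of the path the calculation finds a 65.4 kcal/mol reaction energy in electronic energy between the minima at the two ends of the path at ωB97M-V/def2-TZVP//B3LYP-D3(BJ)/def2-SVP in the gas phase. How high is the climb? One functional puts it as a barrier in electronic energy above the minimum at the reactant end of the path at B3LYP-D3(BJ)/def2-SVP in the gas phase that comes to 90.5 kcal/mol. A second one leads to a barrier in electronic energy above the minimum at the reactant end of the path at M06-2X/def2-TZVP//B3LYP-D3(BJ)/def2-SVP in the gas phase that comes to 87.8 kcal/mol. The third result is a barrier in electronic energy above the minimum at the reactant end of the path at ωB97M-V/def2-TZVP//B3LYP-D3(BJ)/def2-SVP in the gas phase that comes to 86.6 kcal/mol. Against this figure, the blind forecast of 62.0 kcal/mol for the barrier in electronic energy above the minimum at the reactant end of the path at ωB97M-V/def2-TZVP//B3LYP-D3(BJ)/def2-SVP in the gas phase was 24.6 kcal/mol too low.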